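Start with what you can read off the drawing. One partner is the nitrone `CC(=O)/[CH:3]=[N+:8](/C)[O-:7]`: an acetyl group sits on C3, a methyl group sits on N8, and O7 carries the formal negative charge. The other partner is a terminal alkyne, and here is the one change. In `c1ccc([C:2]#[CH:9])nc1` a 2-pyridyl group sits on C2, and in `COB(OC)[C:2]#[CH:9]` a dimethoxyboryl group sits there. C9 carries a hydrogen in both.

What happens to these atoms? Here is the 2-pyridyl case as drawn: `CC(=O)/[CH:3]=[N+:8](/C)[O-:7].c1ccc([C:2]#[CH:9])nc1>>CC(=O)[C@H:3]1[N:8](C)[O:7][CH:9]=[C:2]1c1ccccn1`. C3-C2 forms, O7-C9 forms, and a ring of five atoms closes. C3-N8 drops to a single bond, and the triple bond between C2 and C9 ends up as a double bond. Where does the varied group sit, then? Directly on C2, an atom that gains a bond.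

What would you make of that from the structures alone? The forecaster reasoned that negative character would build at C2 during bond formation. The forecaster judged the group on C2 chiefly by how well it would stabilize that charge. The forecaster pictured an empty orbital on boron that could accept charge at the neighbouring carbon. The forecaster argued that the 2-pyridyl group would stabilize the charge through pi delocalization, and that the coplanarity this demands would cost, on the mistaken premise that C2 pyramidalizes, when this alkyne carbon in fact bends from linear to trigonal planar. The forecaster expected the boron-substituted alkyne to react with the lower barrier by a moderate margin.

What follows is electronic energy at ωB97M-V/def2-TZVP on geometries from B3LYP-D3(BJ)/def2-SVP in the gas phase, with each barrier counted from the separated molecules, wherever nothing else is named. On the order of the two barriers, the blind forecast that the dimethoxyboryl member would have the lower barrier holds: the barrier in electronic energy above the separated molecules at ωB97M-V/def2-TZVP//B3LYP-D3(BJ)/def2-SVP in the gas phase for the dimethoxyboryl member, 7.9 kcal/mol, is lower than that for the 2-pyridyl member, 9.6 kcal/mol. The blind forecast of 3.0 kcal/mol for the gap by which the dimethoxyboryl member would lie below the other, both barriers taken in electronic energy above the separated molecules at ωB97M-V/def2-TZVP//B3LYP-D3(BJ)/def2-SVP in the gas phase, came out 1.3 kcal/mol too large, which counts as a hit. In the calculation, the barrier in electronic energy above the separated molecules at ωB97M-V/def2-TZVP//B3LYP-D3(BJ)/def2-SVP in the gas phase of the 2-pyridyl member lies 1.7 kcal/mol above that of the dimethoxyboryl member.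

Now open each transition state. By bond order is meant the Wiberg bond order in the IAO basis, by charge the IAO charge, at B3LYP-D3(BJ)/def2-SVP. You changed the group on C2, so what sits on that atom? The charge on C2 at the transition state of the dimethoxyboryl member, -0.21 e, is more negative than that at the transition state of the 2-pyridyl member, -0.08 e. Next door on C9, the 2-pyridyl member shows a charge of -0.13 e on C9 at the transition state of the 2-pyridyl member, and the dimethoxyboryl member shows a charge of -0.11 e on C9 at the transition state of the dimethoxyboryl member.

And the two forming bonds, with the atoms C3 and O7 at their far ends? The two members are about the same in the share of its change in bond order that C3-C2 has made, the share of its change in bond order that O7-C9 has made, the charge on C3 and the charge on O7, all at the transition state. How do the two bonds stand to each other inside the 2-pyridyl member? At the transition state of the 2-pyridyl member, O7-C9 and C3-C2 are about equally far along. Where on the path do the saddle points sit? The transition state is early in both members.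

Where does the step end, once the ring is closed? The calculation has it that the reaction energy in electronic energy between the separate, relaxed molecules of the two sides at ωB97M-V/def2-TZVP//B3LYP-D3(BJ)/def2-SVP in the gas phase for the 2-pyridyl member, -54.4 kcal/mol, is lower than that for the dimethoxyboryl member, -47.2 kcal/mol.

Finally, set the levels side by side and judge for yourself: the barrier in electronic energy above the separated molecules at B3LYP-D3(BJ)/def2-SVP in the gas phase for the 2-pyridyl member, 5.9 kcal/mol, is higher than that for the dimethoxyboryl member, 3.8 kcal/mol.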